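How far along its path does the saddle point of this step lie, how does that position go with the reaction energy inside its class and from class to class, and does this step go with its class?

At the reactant end of the path, before any bond has started to change, there is one neutral molecule, `O=[S@@:5]1[O:1][CH2:4][CH:3]=[CH:7][C@@H:2]1c1ccoc1`, and the whole step as drawn is `O=[S@@:5]1[O:1][CH2:4][CH:3]=[CH:7][C@@H:2]1c1ccoc1>>O=[S:5]=[O:1].c1cc(/[CH:2]=[CH:7]\[CH:3]=[CH2:4])co1`. As drawn, from left to right, this step is a retro-hetero-Diels-Alder loss of sulfur dioxide from a sultine to a diene.

The sultine is a six-membered ring that runs S5, O1, C4, C3, C7, C2 and back to S5. S5 holds O1, C2 and a doubly bonded oxygen outside the ring, which carries no label. O1 is the ring oxygen, bonded to S5 on one side and to C4 on the other. C4 is a methylene group. C3 and C7 each bear one hydrogen and are joined by the one carbon-carbon double bond of the ring. C2 bears one hydrogen and a furan ring, attached through a furan carbon that is not itself bonded to the furan oxygen. That furan ring is the one group other than hydrogen on the four reacting carbons. S5 and C2 are both drawn as stereocentres.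

Two bonds break in this step: C2-S5 and C4-O1. The drawing shows no bond forming between atoms that are unbonded in the reactant. The remaining bonds among the reacting atoms change their drawn order. O1-S5 rises to a double bond, and O1, S5 and the unlabelled oxygen leave as sulfur dioxide, `O=S=O`. C7-C3 drops to a single bond, while C2-C7 rises to a double bond and C3-C4 rises to a double bond. The four carbons become the diene `[CH2:4]=[CH:3]/[CH:7]=[CH:2]\c1ccoc1`, with C4 as its methylene end and C2 as the end that bears the furan ring. The C2-C7 double bond is drawn cis, with the furan ring and C3 on the same side. Neither stereocentre remains in the products. At the saddle point the reacting atoms form a ring of six atoms, and the shape of that transition state is exo.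

A bond's progress is the share made of its change in Wiberg bond order from end to end of the path; the energies, electronic, in the gas phase, at B3LYP-D3(BJ)/def2-SVP, count from the minimum at the reactant end of the path. The step has a barrier of 15.2 kcal/mol and a reaction energy of +1.9 kcal/mol. The saddle point in numbers: C2-S5 2.58 Å (bond order 0.27) and C4-O1 1.87 Å (bond order 0.48). 57%: so far, on the mean, the two breaking bonds have come at the saddle point; over 276 steps of the class, computed alike, the median is 55%, and the middle eight tenths run from 53% to 57%: this step lies at the upper edge of that span, within a point of its end. These steps split at their median reaction energy, +7.3 kcal/mol: the less uphill half has its saddle points at a median of 54%, the other half at 56%: in this class the bonds have come less far at the saddle points of the less uphill steps; this step is of the less uphill half. Its class beside two others computed alike, in the order of their median reaction energies; each gives that median and the median of how far the bonds have come at the saddle points: 179 steps of the kind an epoxidation of an alkene by a peracid (the Prilezhaev reaction): -53.6 kcal/mol, 27%; 407 steps of the kind a 1,3-dipolar cycloaddition of a nitrone to an alkene: -20.2 kcal/mol, 39%; this step's own class, 276 steps: +7.3 kcal/mol, 55%. Within 2 points of the median of this step's class: there lie eight of ten or more of its steps, and so much a next step of the class has to allow for; less far the less uphill that next step is. The def2-SVP basis is too small for the bonds of oxidised sulfur. On the same geometries the more reliable ωB97M-V/def2-TZVP gives this step a reaction energy of -0.5 kcal/mol. In electronic energy the step then lies too near zero to be called uphill or downhill. ωB97M-V/def2-TZVP also gives this step a barrier of 24.1 kcal/mol, though it may overshoot there.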